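`[H]/[O+]=[C-:8]/[N:3](C)[C:1]#C`

A: Start with the bonds. C8-C1 forms and N3-C1 breaks. The reactant is `[H]/[O+]=[C-:8]/[N:3](C)[C:1]#C` and the product is `C#[C:1]/[C:8](O)=[N:3]/C`.

B: Let me read the drawing. In the reactant N3 carries a methyl group, the ethynyl carbon C1, and C8. C8 is drawn with a negative formal charge and is joined to a protonated oxygen that bears the positive one.

A: Yes. In the product the ethynyl group sits on C8, the oxygen is a plain hydroxyl group, and the formal charges are gone. C1 moves from N3 to the neighbouring atom C8.

B: Then the reacting atoms are C8, N3 and C1, and at the transition state they form a ring of three atoms. What about C8-N3 itself?

A: It is drawn single in the reactant and double in the product, so C8-N3 gains double-bond character.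

B: I see three open questions. Do the bonds at C1 change in one go? Which of them is the further along on the way? And how high is the climb, and where does its top lie?

A: Two conventions, then we walk. On how bonds are scored, bond orders are Wiberg bond orders in the IAO basis. On the energies, barriers are counted from the minimum at the reactant end of the path; unless something else is named they are given in electronic energy, in the gas phase, at B3LYP-D3(BJ)/def2-SVP.

B: Begin with the shape of the path.

A: Along the path the bonds change in one stage.

B: And the sequence within it?

A: In the calculation, along the path N3-C1 lags behind C8-C1.

B: Show me the molecule in the middle of the stretch. I want both distances from C1, to C8 and to N3, side by side with their bond orders.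

A: The three-membered arrangement is there to see: at 51% of the stretch of the path in which the bonds change the electronic energy at B3LYP-D3(BJ)/def2-SVP in the gas phase is 39.9 kcal/mol above the minimum at the reactant end of the path, with C8-C1 at 1.58 Å (bond order 0.69), N3-C1 at 1.49 Å (0.79).

B: So C1 is held by both neighbours at that point. Where is the top of the path from there?

A: The transition state comes at 58% of the stretch of the path in which the bonds change. By the calculation's own measure, judged by how far the bond changes have come, the transition state is central.

B: And the height?

A: The path's top corresponds to a barrier of 40.4 kcal/mol in electronic energy above the minimum at the reactant end of the path at B3LYP-D3(BJ)/def2-SVP in the gas phase. A single-point energy on the same geometries yields a barrier of 45.9 kcal/mol in electronic energy above the minimum at the reactant end of the path at ωB97M-V/def2-TZVP//B3LYP-D3(BJ)/def2-SVP in the gas phase.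

B: Now the product end. The thing to look at is what remains between N3 and C1, and what the contact from C8 to C1 has become.

A: Close to the end of the stretch the ethynyl group stands as follows: at 98% of the stretch of the path in which the bonds change the electronic energy at B3LYP-D3(BJ)/def2-SVP in the gas phase is 22.9 kcal/mol above the minimum at the reactant end of the path, with C8-C1 at 1.44 Å (bond order 1.08), N3-C1 at 1.92 Å (0.17).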